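What could the forecaster see, and what stayed out of its sight? It saw the two structures, the bonds that change, the level and the medium. Every number of the calculation stayed hidden from it: each length, each charge and each energy.

The step as drawn is `CC[N+:8](=[CH2:1])[O-:9].FC[C:3]#[CH:6]>>CC[N:8]1[CH2:1][CH:6]=[C:3](CF)[O:9]1`. As drawn, from left to right, this step is a 1,3-dipolar cycloaddition of a nitrone to an alkyne. Partner A is `[CH2:1]=[N+:8]([O-:9])CC`, which bears C1, N8 and O9, and partner B is `[CH:6]#[C:3]CF`, which bears C3 and C6.

What can be read off the drawing? N8 links C1 and O9 in partner A and bears the ethyl group. C6 is the terminal carbon of the triple bond in partner B, and C3 is the inner one, bearing the fluoromethyl group. Two bonds form, C1-C6 and O9-C3, and a ring of five atoms closes through C1, N8, O9, C3 and C6. C1-N8 drops to a single bond, and the ring keeps a double bond between C6 and C3.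

What might a mind working from these structures alone foresee? The forecaster reasoned that the addition would be strongly exergonic. It concluded that the transition state would lie early, with both new bonds still long. The forecaster expected the carbon-carbon bond to be more advanced than the carbon-oxygen bond. It reasoned, mistakenly, that the carbon end of partner A would be the more nucleophilic terminus, which in a nitrone is the oxygen. It also thought that the bond to the substituted carbon C3 would be the harder one to make. The forecaster reasoned that a barrier counted from the complex of the two partners would have part of the entropic cost already paid. It guessed a value for the barrier with that in mind.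

What does the saddle point look like? The calculation locates it with a single imaginary frequency of 397i cm-1. Of the stretching of the two forming bonds in the imaginary mode, C1-C6 makes up 71%, and of the stretching of the two forming bonds in the imaginary mode, O9-C3 makes up 29%.

How long is the carbon-carbon contact there? The optimised structure has C1-C6 at 2.15 Å at the transition state. The forecast of 2.18 Å for C1-C6 proved 0.03 Å too long, which counts as a hit. The path then brings C1-C6 at 1.51 Å at the product end of the path.

And the carbon-oxygen contact? Here the geometry shows O9-C3 at 2.19 Å at the transition state. The forecast of 2.32 Å for O9-C3 proved 0.13 Å too long, which counts as a hit. Next comes O9-C3 at 1.36 Å at the product end of the path.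

Now the electronic description of the saddle point. Charges are IAO charges and bond orders are Wiberg bond orders in the IAO basis, at B3LYP-D3(BJ)/def2-SVP. How far have the bonds come? The forming bonds carry a bond order of 0.36 for C1-C6 at the transition state and a bond order of 0.27 for O9-C3. The bonds inside the partners carry a bond order of 1.39 for C1-N8, a bond order of 2.50 for C6-C3 and a bond order of 1.24 for N8-O9. In terms of progress, C1-C6 has made 36% of its change in bond order, and O9-C3 has made 25% of its change in bond order. On average the two forming bonds stand at 30% of their change in bond order. The blind forecast that the transition state would be early holds: this is an early transition state. On the course of the step, along the path the bonds change in one stage.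

Has charge passed between the partners on the way to the saddle point? Partner A has given up 0.05 e of charge at the transition state, and partner B has taken up 0.05 e of charge at the transition state.

Where do the frontier orbitals of the separate partners lie? The calculation places the HOMO of partner A at -6.0 eV at B3LYP-D3(BJ)/def2-SVP and the HOMO of partner B at -7.8 eV at B3LYP-D3(BJ)/def2-SVP. The empty levels stand with the LUMO of partner A at -0.6 eV at B3LYP-D3(BJ)/def2-SVP and the LUMO of partner B at 0.1 eV at B3LYP-D3(BJ)/def2-SVP. The gap from the HOMO of partner B to the LUMO of partner A at B3LYP-D3(BJ)/def2-SVP, 7.2 eV, is larger than the gap from the HOMO of partner A to the LUMO of partner B at B3LYP-D3(BJ)/def2-SVP, 6.2 eV.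

With the geometry and the electrons described, energies can enter. Unless the sentence names something else, read every energy as free energy (harmonic, 1 atm) at ωB97M-V/def2-TZVP on geometries from B3LYP-D3(BJ)/def2-SVP in the gas phase and every barrier as measured from the complex of the two partners. What separates the two ends of the path? Here the step comes to a reaction energy of -40.6 kcal/mol in free energy (harmonic, 1 atm) between the minima at the two ends of the path at ωB97M-V/def2-TZVP//B3LYP-D3(BJ)/def2-SVP in the gas phase.

What does the saddle point cost the partners in shape? The electronic distortion energy of partner A at B3LYP-D3(BJ)/def2-SVP in the gas phase, 13.7 kcal/mol, is larger than that of partner B, 8.7 kcal/mol.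

How high is the barrier itself? One set of structures, the saddle point and the minima on both sides as optimised at B3LYP-D3(BJ)/def2-SVP, gives a barrier in free energy (harmonic, 1 atm) above the complex of the two partners in the gas phase of 14.8 kcal/mol at B3LYP-D3(BJ)/def2-SVP, 12.9 kcal/mol at PBE0-D3(BJ)/def2-SVP, 14.7 kcal/mol at PBE0-D3(BJ)/def2-TZVP, 18.8 kcal/mol at ωB97X-D/6-311+G(d,p) and 18.2 kcal/mol at ωB97M-V/def2-TZVP. The blind forecast of 20.0 kcal/mol for the barrier in free energy (harmonic, 1 atm) above the complex of the two partners at ωB97M-V/def2-TZVP//B3LYP-D3(BJ)/def2-SVP in the gas phase proved 1.8 kcal/mol too high, which counts as a hit.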